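`Clc1ccccc1[C:5]([O:2][CH2:4][C:9]#[CH:6])=[CH2:1]`

Six atoms make up the ring in which the bonds change at the saddle point: C1, C5, O2, C4, C9 and C6. The reaction as drawn is `Clc1ccccc1[C:5]([O:2][CH2:4][C:9]#[CH:6])=[CH2:1]>>Clc1ccccc1[C:5](=[O:2])[CH2:1][CH:6]=[C:9]=[CH2:4]`.

As drawn, from left to right, this step is a propargyl Claisen-type [3,3]-sigmatropic rearrangement to an allene.

What is the reactant? It is an ether with O2 at its centre. On one side O2 is bonded to C5, a carbon of a carbon-carbon double bond whose other carbon, C1, is a methylene end. On the other side O2 is bonded to the methylene carbon C4, and C4 is bonded to C9, one carbon of a carbon-carbon triple bond. The other carbon of that triple bond, C6, stands at the end of the chain and bears one hydrogen.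

What else sits at the reacting atoms? C5 bears a phenyl group with chlorine on the ring carbon next to the one bonded to C5. C1 and C4 each bear two hydrogens, C6 bears one, and C9 bears none. The chlorine stands outside the six reacting atoms.

Which bonds change? One new bond forms and one breaks. C1-C6 forms, joining the two ends of the chain. O2-C4 breaks, cutting the ether link. Four further bonds change as drawn: C5-O2 rises to a double bond, C4-C9 rises to a double bond, C1-C5 drops to a single bond, and C9-C6 drops from a triple to a double bond.

What is new in the product? A ketone stands at C5, with O2 as its oxygen, and an allene runs over C6, C9 and C4, with C4 as its methylene end. C1 is now a methylene link between the ketone carbon C5 and C6.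

Counted from the reactant at its lowest located minimum; in this class one molecule passes through the saddle point; all at B3LYP-D3(BJ)/def2-SVP, geometries and harmonic frequencies too, as an ideal gas at 298.15 K and 1 atm. Added here are the changes in zero-point energy and thermal enthalpy and the entropy term, which is minus the temperature times the change in entropy. 23.8 kcal/mol in electronic energy, 23.6 kcal/mol in free energy: a correction of -0.2 kcal/mol. 177 reactions counted for the class: a median correction of -0.6 kcal/mol, four in five between -1.4 kcal/mol and +0.5 kcal/mol; here it lies inside that range. What to try on a further reaction of the class: take off 0.6 kcal/mol, allow a margin of 1.1 kcal/mol; at least four cases in five stayed inside that. Here: 23.8 kcal/mol less 0.6 kcal/mol leaves 23.2 kcal/mol, against 23.6 kcal/mol computed: 0.4 kcal/mol apart, inside the margin.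

How often such an estimate holds was counted on some computed cases of the class; for further cases it may hold less often.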